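Let us stand at the board with the forecaster, whose first glance goes to the sulfur atom: `CCOC(=O)[C:9](=[CH2:7])[CH2:2][O:1][S@:8](C)=O>>CCOC(=O)[C:9]([CH2:7][S@@:8](C)(=O)=[O:1])=[CH2:2]`. The step drawn here, read from left to right, is a [2,3] rearrangement of an allyl sulfinate to an allyl sulfone.

We read the drawing slowly, since everything we may say for free is in it. On the left, C2 is bonded to O1 and O1 to S8, while C9 carries the ester group and stands double-bonded to C7. S8 also carries a methyl group and a second oxygen. On the right, S8 is bonded to C7, and C9 stands double-bonded to C2. So C7-S8 forms, C2-O1 breaks, and O1 stays on S8 all along. The C7-C9 bond drops to a single bond, C9-C2 rises to a double bond, and O1-S8 gains double-bond character. Going round S8, O1, C2, C9 and C7, we count a ring of five atoms at the transition state.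

Now the forecaster's reasoning, with only this drawing to go on. The forecaster reasoned that the sulfone should be far more stable than the sulfinate ester, since the new sulfur-carbon bond should be strong. It concluded that the step should run strongly downhill. The forecaster inferred that the transition state should therefore be early, with a look closer to the sulfinate than to the sulfone. The forecaster pictured the breaking carbon-oxygen bond as stretched but still short of gone. It reasoned that the forming carbon-sulfur bond should still be long, given the large sulfur atom. The forecaster expected a barrier within thermal reach, and it put a figure on that barrier.

Let us turn to the calculation and begin with what kind of point we are looking at. The saddle point has a single imaginary frequency of 368i cm-1, and the path runs in one stage. Of the motion along that mode, we can write down two shares. Of the stretching of the two forming and breaking bonds in the imaginary mode, C7-S8 makes up 16%. Of the stretching of the two forming and breaking bonds in the imaginary mode, C2-O1 makes up 84%.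

Next come the distances, beginning on the sulfur side of the ring. There the optimised structures give C7-S8 at 1.86 Å at the product end of the path and C7-S8 at 2.41 Å at the transition state. The forecast of 2.45 Å for C7-S8 is 0.04 Å longer than the calculated value and counts as a hit.

We move across the ring to the oxygen side, where we find C2-O1 at 1.43 Å at the reactant end of the path and C2-O1 at 1.95 Å at the transition state. Regarding this second distance, the forecast of 2.05 Å for C2-O1 is 0.10 Å longer than the calculated value and counts as a hit.

How far along is the electronic reorganisation at the saddle point? We need a convention on the board for that question: charges are IAO charges and bond orders are Wiberg bond orders in the IAO basis, at B3LYP-D3(BJ)/def2-SVP. Sulfur shows S8 with a charge of 1.23 e at the reactant end of the path and S8 with a charge of 1.48 e at the transition state. The oxygen on it shows O1 with a charge of -0.57 e at the reactant end of the path and O1 with a charge of -0.73 e at the transition state.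

Around the ring we write a bond order of 0.30 for C7-S8 and a bond order of 0.44 for C2-O1. Beside them stand a bond order of 1.34 for C9-C2, a bond order of 0.98 for O1-S8 and a bond order of 1.41 for C7-C9. Put as progress, C7-S8 stands at 41% of its change in bond order, and C2-O1 stands at 53% of its change in bond order. The two forming and breaking bonds have made 47% of their change in bond order on average. The same structure carries a synchronicity of 0.86 at the transition state. The blind forecast that the transition state would be early does not hold: this is a central transition state.

That leaves the energies, and we fix their convention on the board: what follows is electronic energy at ωB97M-V/def2-TZVP on geometries from B3LYP-D3(BJ)/def2-SVP in the gas phase wherever nothing else is named, with each barrier counted from the minimum at the reactant end of the path. For the step as a whole we note a reaction energy of -12.5 kcal/mol in electronic energy between the minima at the two ends of the path at ωB97M-V/def2-TZVP//B3LYP-D3(BJ)/def2-SVP in the gas phase. Now the height of the climb, across the methods we have in hand: with the saddle point and the minima on both sides kept as optimised at B3LYP-D3(BJ)/def2-SVP, the barrier in electronic energy above the minimum at the reactant end of the path in the gas phase comes to 32.6 kcal/mol at B3LYP-D3(BJ)/def2-SVP, 25.8 kcal/mol at B3LYP-D3(BJ)/def2-TZVP, 33.2 kcal/mol at M06-2X/def2-TZVP, 37.3 kcal/mol at ωB97X-D/def2-SVP and 32.0 kcal/mol at ωB97M-V/def2-TZVP. The blind forecast of 26.0 kcal/mol for the barrier in electronic energy above the minimum at the reactant end of the path at ωB97M-V/def2-TZVP//B3LYP-D3(BJ)/def2-SVP in the gas phase lies 6.0 kcal/mol under the calculated value.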